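Student: When `C=CC#[N+][O-]` meets `COC(=O)C1=CCCC1=O`, which bonds change, and in what sequence?

Tutor: Let us begin with the drawing and read it slowly: `C=C[C:9]#[N+:4][O-:8].COC(=O)[C:3]1=[CH:5]CCC1=O>>C=C[C:9]1=[N:4][O:8][C@@:3]2(C(=O)OC)C(=O)CC[C@@H:5]12`. In the nitrile oxide, C9 carries a vinyl group and is triple-bonded to N4, and N4 is bonded to O8. N4 bears the positive formal charge and O8 the negative one. Now the ring molecule. Its ring has five members, and C3 and C5 are the two ends of the ring double bond. C3 carries the methyl ester group and is also bonded to the ring ketone carbon. C5 carries one hydrogen and is bonded to a ring methylene group. So the two ends of that double bond are dressed quite differently, and each of them has a partner to find in the nitrile oxide.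

The step drawn here, read from left to right, is a 1,3-dipolar cycloaddition of a nitrile oxide to an alkene.

Compare the two sides of the arrow. Two bonds form: C9-C5 and O8-C3. C5-C3 drops to a single bond. C9-N4 is drawn triple on the left and double on the right. The formal charges are gone from the product as drawn. In that product, C9, N4, O8, C3 and C5 make a new five-membered ring, and this ring shares C5-C3 with the old one. C3 now has four neighbours: O8, C5, the ester carbon and the ketone carbon. C5 has C9, C3, the ring methylene group and its hydrogen. The vinyl group, the ester group and the ketone stand in the product as they stood in the reactants.

That drawing leaves several things open. How high is the barrier? Where on the path does the transition state lie? And do C9-C5 and O8-C3 change together or one after the other?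

We need two conventions for the numbers. Here, energies are given in electronic energy at B3LYP-D3(BJ)/def2-SVP in the gas phase, unless something else is named, and a barrier is counted from the complex of the two partners. Also, by bond order is meant the Wiberg bond order in the IAO basis.

Let us walk the path from the reactant end, keeping our eyes on the two distances that have to become new bonds, C9-C5 and O8-C3. Each point gives its place on the path, its energy, and those two distances with their bond orders. At 25% of the stretch of the path in which the bonds change the electronic energy at B3LYP-D3(BJ)/def2-SVP in the gas phase is 15.6 kcal/mol above the complex of the two partners, with C9-C5 at 2.18 Å (bond order 0.26), O8-C3 at 2.46 Å (0.12).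

Now look for the top of the barrier. Where does it stand on this path? The transition state lies at 31% of the stretch of the path in which the bonds change. Judged by how far the bond changes have come, the transition state is early.

How high is that top? The climb comes out as a 16.1 kcal/mol barrier in electronic energy above the complex of the two partners at B3LYP-D3(BJ)/def2-SVP in the gas phase. Beside it stands a 19.5 kcal/mol barrier in electronic energy above the complex of the two partners at ωB97M-V/def2-TZVP//B3LYP-D3(BJ)/def2-SVP in the gas phase.

Next, your question on the sequence. Do the two new bonds change together or one after the other? Along the path O8-C3 lags behind C9-C5. On the scale of the path, C9-C5 reaches half of its change at 39% of the stretch of the path in which the bonds change, and O8-C3 reaches half of its change at 64% of that stretch. How many stages does the path have? The path has a single stage.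

Now return to the same two distances, C9-C5 and O8-C3, on the other side of the barrier. At 98% of the stretch of the path in which the bonds change the electronic energy at B3LYP-D3(BJ)/def2-SVP in the gas phase is 19.6 kcal/mol below the complex of the two partners, with C9-C5 at 1.52 Å (bond order 0.96), O8-C3 at 1.59 Å (0.82).

The point at 98% of that stretch is not the path's end: its energy stands 6.3 kcal/mol above the minimum at the product end of the path. The calculation gives a -25.9 kcal/mol reaction energy in electronic energy between the minima at the two ends of the path at B3LYP-D3(BJ)/def2-SVP in the gas phase. On the same geometries the more reliable ωB97M-V/def2-TZVP gives this step a reaction energy of -35.8 kcal/mol.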